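Question: for the fragmentation `N[C:1](=O)[C:8](N[OH:9])=[O:5]>>N[CH:1]=O.N([O-:9])[C:8]#[O+:5]`, describe the step from its structures and state what barrier and reaction energy each of the available levels of theory assigns to it.

The bonds change within a ring of five reacting atoms at the saddle point: C1, C8, the nitrogen attached to C8, O9 and H9. In the reactant `N[C:1](=O)[C:8](N[OH:9])=[O:5]` two carbonyl carbons, C1 and C8, are joined directly. C1 carries an amino group, and C8 carries a nitrogen that bears the hydroxyl group made of O9 and H9. The hydrogen H9 passes from oxygen to carbon: O9-H9 breaks and C1-H9 forms. In the same step C8-C1 breaks, and the molecule separates into two fragments. One is `N[CH:1]=O`, in which C1 now holds the former H9. The other is `[O+:5]#[C:8]N[O-:9]`, drawn with a negative formal charge on O9 and a positive one on O5, where C8-O5 is written as a triple bond.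

How high is the saddle point above the reactant minimum, and where does the product pair lie? As a convention, energies are given in electronic energy at B3LYP-D3(BJ)/def2-SVP in the gas phase, unless something else is named, and a barrier is counted from the minimum at the reactant end of the path. The saddle point and the minima on both sides were optimised at B3LYP-D3(BJ)/def2-SVP, and every other level is a single point on those structures. At the geometry's own level the calculation finds a barrier in electronic energy above the minimum at the reactant end of the path at B3LYP-D3(BJ)/def2-SVP in the gas phase that comes to 76.8 kcal/mol. For the fragments it returns a reaction energy in electronic energy between the minima at the two ends of the path at B3LYP-D3(BJ)/def2-SVP in the gas phase that comes to 56.2 kcal/mol.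

What does the same functional and basis set give when the correction term is left out? The computed result is a barrier in electronic energy above the minimum at the reactant end of the path at B3LYP/def2-SVP//B3LYP-D3(BJ)/def2-SVP in the gas phase that comes to 76.8 kcal/mol. As for the shift, in electronic energy in the gas phase, the change from B3LYP-D3(BJ)/def2-SVP to B3LYP/def2-SVP//B3LYP-D3(BJ)/def2-SVP moves the barrier, counted from the minimum at the reactant end of the path, by 0.0 kcal/mol, which counts as about the same. The two ends of the path are separated by a reaction energy in electronic energy between the minima at the two ends of the path at B3LYP/def2-SVP//B3LYP-D3(BJ)/def2-SVP in the gas phase that comes to 54.4 kcal/mol.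

The remaining level differs in both its functional and its basis set. Here the step has a barrier in electronic energy above the minimum at the reactant end of the path at ωB97M-V/def2-TZVP//B3LYP-D3(BJ)/def2-SVP in the gas phase that comes to 79.1 kcal/mol. The product pair is placed by a reaction energy in electronic energy between the minima at the two ends of the path at ωB97M-V/def2-TZVP//B3LYP-D3(BJ)/def2-SVP in the gas phase that comes to 54.2 kcal/mol. Against the level of the geometry, in electronic energy in the gas phase, the change from B3LYP-D3(BJ)/def2-SVP to ωB97M-V/def2-TZVP//B3LYP-D3(BJ)/def2-SVP raises the barrier, counted from the minimum at the reactant end of the path, by 2.3 kcal/mol.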